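`CC(=O)c1cc[c:8]([S@@+:3]([CH2-:1])[CH2:2][CH3:7])cc1>>CC(=O)c1cc[c:8]([S:3][CH3:1])cc1.[CH2:2]=[CH2:7]`

`F[C:8](F)(F)[S@+:3]([CH2-:1])[CH2:2][CH3:7]>>F[C:8](F)(F)[S:3][CH3:1].[CH2:2]=[CH2:7]`

The two reactions drawn here belong to one class: read from left to right, each is an alpha',beta elimination of a free sulfonium ylide over five centres, the ylide carbon taking the beta hydrogen, giving an alkene and a sulfide.

The single change between the two structures is the group on S3: the 4-acetylphenyl member carries a 4-acetylphenyl ring there, and the trifluoromethyl member carries a trifluoromethyl group. Each reactant is a sulfonium ylide, drawn with a positive charge on S3 and a negative charge on C1, the methylene carbon bonded to it. S3 also bears an ethyl group, with C2 bonded to sulfur and the methyl carbon C7 at its end; H7 is one of the hydrogens on C7. In both reactions one bond forms and two break: the H7-C1 bond forms, the H7-C7 bond breaks and the C2-S3 bond breaks. C7-C2 rises to a double bond. The changed group is joined to S3 through C8, which is a ring carbon in the 4-acetylphenyl member and the carbon bearing the three fluorines in the trifluoromethyl member. C8 sits next to S3, an atom that loses a bond, and C8 itself neither gains nor loses one as drawn. The acetyl group stands on the ring carbon opposite C8. Each reaction gives ethylene, made of C2 and C7, and a neutral sulfide in which S3 keeps C8 and C1, now a methyl carbon holding the former H7.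

Each structure is optimised at B3LYP-D3(BJ)/def2-SVP, and the harmonic frequencies are computed on it at the same level; both members' barriers are counted from the reactant at its lowest located minimum; two barriers that lie 1.0 kcal/mol or less apart count as too close to call; the level and the medium stay the same throughout: B3LYP-D3(BJ)/def2-SVP, in the gas phase; 298.15 K and 1 atm, ideal gas, are the conditions of the free energies. In electronic energy, the 4-acetylphenyl member has a barrier of 11.7 kcal/mol and the trifluoromethyl member one of 13.3 kcal/mol; the 4-acetylphenyl member's is the lower by 1.6 kcal/mol. For the 4-acetylphenyl member the barrier in free energy is 9.6 kcal/mol, for the trifluoromethyl member it is 11.8 kcal/mol: the two lie 2.2 kcal/mol apart, and the 4-acetylphenyl member has the lower barrier. Between electronic energy and free energy the two barriers move by -2.1 kcal/mol (the 4-acetylphenyl member) and -1.5 kcal/mol (the trifluoromethyl member); taken as the trifluoromethyl member's barrier less the 4-acetylphenyl member's, the gap is +1.6 kcal/mol in electronic energy and +2.2 kcal/mol in free energy, a move of 0.6 kcal/mol. With 51 pairs of 49 reactions of this class counted, a gap moves by 0.3 kcal/mol in the median where a barrier moves by 2.2 kcal/mol (sizes alone), and by 0.7 kcal/mol or less in eight pairs of ten; the order that is called in electronic energy, in 17 pairs, stands in free energy in 13, is turned round in none and is too close to call in 4; the class's count takes in this pair too. As for a further pair of this class, the gap in electronic energy carries over to free energy as it is, within 0.7 kcal/mol in eight cases of ten; the barriers themselves move at least twice as far: 2.2 kcal/mol in the median against 0.3 kcal/mol; these numbers are on the change of the kind of energy alone, not on how true the harmonic treatment is. Worked on this pair: a move of 0.6 kcal/mol, within the allowance of 0.7 kcal/mol; and the order stands: the lower barrier is the 4-acetylphenyl member's in electronic energy and in free energy.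

How often such an estimate holds was counted on some computed cases of the class; for further cases it may hold less often.

Outside that comparison, on the same geometries, the more reliable ωB97M-V/def2-TZVP gives electronic barriers of 20.2 kcal/mol for the 4-acetylphenyl member and 21.9 kcal/mol for the trifluoromethyl member.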